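To get from left to right in `CC[C:6](CC#N)([CH2:1]C)[S@:3](C)=[O:4]>>CC/[C:6](CC#N)=[CH:1]\C.C[S:3][OH:4]`, H1-O4 has to form, while H1-C1 and C6-S3 have to break. As drawn, from left to right, this step is a sulfoxide syn elimination. The reactant is `CC[C:6]([CH2:1]C)(CC#N)[S@:3](C)=[O:4]`. Its carbon C6 holds no hydrogen: it bears two ethyl groups, a cyanomethyl group and S3. The sulfur S3 carries a methyl group and O4, and it is a stereocentre as drawn. C1 is the methylene carbon of one of the two ethyl groups, and H1 is one of the two hydrogens on C1. The carbon product is the alkene `C/[CH:1]=[C:6](\CC)CC#N`. C1-C6 rises to a double bond and S3-O4 drops to a single bond; C1 now bears a methyl group and one hydrogen, and C6 bears an ethyl group and the cyanomethyl group. The sulfur product is `C[S:3][OH:4]`, in which S3 bears its methyl group and O4, and O4 now bears the former H1. Gas phase, electronic energies, barriers from the reactant at its lowest located minimum; the geometries come from B3LYP-D3(BJ)/def2-SVP. Between B3LYP-D3(BJ)/def2-SVP and ωB97M-V/def2-TZVP this step's barrier moves by +12.1 kcal/mol: from 22.0 kcal/mol to 34.1 kcal/mol. Computed alike, 121 steps of its class show a median move of +12.1 kcal/mol; the middle eight tenths reach from +10.0 kcal/mol to +14.5 kcal/mol: this step lies inside that span. Take what B3LYP-D3(BJ)/def2-SVP gives for the barrier of a next step computed alike, add the class's median, and the result estimates the ωB97M-V/def2-TZVP barrier within an allowance of 2.4 kcal/mol: of the steps counted, eight of ten or more bear that out. With no median added, this step's two barriers, 22.0 kcal/mol and 34.1 kcal/mol, are 12.1 kcal/mol apart; once the median is added the distance is 0.0 kcal/mol (the sum: 34.1 kcal/mol): within the allowance. This step is itself among the 121 steps counted.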